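I start with what sits on the reacting atoms, and the drawing is `c1csc([C:7]#[N+:6][O-:4])c1.C[C:9]#[C:3]c1ccco1>>C[c:9]1[o:4][n:6][c:7](-c2cccs2)[c:3]1-c1ccco1`. As drawn, from left to right, this step is a 1,3-dipolar cycloaddition of a nitrile oxide to an alkyne. Partner A is `[O-:4][N+:6]#[C:7]c1cccs1`, which bears O4, N6 and C7, and partner B is `C[C:9]#[C:3]c1ccco1`, which bears C3 and C9.

In partner A, C7 carries a thiophene ring and is bonded to N6. N6 bears the formal positive charge and is bonded to O4, which bears the formal negative charge. In partner B, C3 carries a furan ring and C9 carries a methyl group. Neither C3 nor C9 bears a hydrogen.

Now the bonds. Two bonds form: C7-C3 and O4-C9. The ends of the chain in partner A, C7 and O4, take up the new bonds, and the two triply bonded carbons of partner B receive them. The pairing is fixed by the drawing. C7 meets C3, the carbon with the furan ring, and O4 meets C9, the carbon with the methyl group. So a ring of five atoms closes: O4, N6, C7, C3 and C9. C7-N6 and C3-C9 are drawn as triple bonds on the left, and both belong to that ring on the right.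

That leaves me with questions. How long are the new contacts at the transition state? How far has each one come? What happens to the bonds already there? Which pair of frontier orbitals lies closer, and does charge pass between the partners? How high is the climb, and where does the step end?

I take the geometry now. The saddle point shows C7-C3 at 2.26 Å and O4-C9 at 2.22 Å at the transition state. For the finished ring I have C7-C3 measuring 1.45 Å at the product end of the path, with O4-C9 measuring 1.34 Å.

Next, progress along each bond. By bond order is meant the Wiberg bond order in the IAO basis, by charge the IAO charge, at B3LYP-D3(BJ)/def2-SVP. C7-C3 stands at 21% of its change in bond order at the transition state, and O4-C9 stands at 20% of its change in bond order. At the transition state, C7-C3 and O4-C9 are about equally far along. I also note a synchronicity of 0.97 at the transition state.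

What about the three bonds already present? The calculation has a bond order of 1.39 for N6-O4 at the transition state, a bond order of 2.05 for C7-N6 and a bond order of 2.43 for C3-C9. On position and shape, I can now commit: the transition state is early, and the path has a single stage.

Now the orbitals. The gap from the HOMO of partner B to the LUMO of partner A at B3LYP-D3(BJ)/def2-SVP, 4.1 eV, is smaller than the gap from the HOMO of partner A to the LUMO of partner B at B3LYP-D3(BJ)/def2-SVP, 5.7 eV. On charge, partner A carries a net charge of 0.00 e on partner A at the transition state, and partner B carries a net charge of 0.00 e on partner B at the transition state.

Only the energies remain. Here the level is ωB97M-V/def2-TZVP//B3LYP-D3(BJ)/def2-SVP in the gas phase, energies are told in electronic energy and a barrier is measured from the separated molecules, save where something else is named. For the climb I get a 13.3 kcal/mol barrier above the separated molecules, in electronic energy at ωB97M-V/def2-TZVP//B3LYP-D3(BJ)/def2-SVP in the gas phase. The step closes with a reaction energy of -84.6 kcal/mol between the separate, relaxed molecules of the two sides, in electronic energy at ωB97M-V/def2-TZVP//B3LYP-D3(BJ)/def2-SVP in the gas phase.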